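In `CCC[C:4](CCC)=[O+:6][O-:5]>>CCC[C:4]1(CCC)[O:6][O:5]1`, read from left to right, which bonds have to be made and broken between the labelled atoms, and what stands at those atoms on each side?

The step drawn here, read from left to right, is a closure of a carbonyl oxide to a dioxirane.

C4-O5 has to be made: it is a new bond between the carbon and the terminal oxygen. The drawing shows no pair of atoms that parts company. C4-O6, double on the left, drops to a single bond. The reactant is an open-chain carbonyl oxide, neutral overall, with two formal charges: plus on O6, the middle atom of the three, and minus on O5, the terminal atom. The product is a dioxirane, a three-membered ring of one carbon and two oxygens, with formal charges on none of its atoms. C4 bears two identical unbranched propyl groups, each attached through its end carbon. Bonded to three atoms on the left, C4 is bonded to four on the right, with O5 as the new neighbour.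

The two reaction energies told here are taken between the reactant and the product, each at its lowest located minimum, as the product side's energy less the reactant side's; throughout this class one molecule becomes another; geometries, harmonic frequencies and energies are all computed at B3LYP-D3(BJ)/def2-SVP in the gas phase; each species counts as an ideal gas at 1 atm, 298.15 K; what is called the entropy term is minus the temperature times the change of entropy: plus where entropy is lost, minus where it is gained.

This step's reaction energy: -18.9 kcal/mol in electronic energy, -18.4 kcal/mol in free energy; the correction is +0.5 kcal/mol.

+0.3 kcal/mol is the entropy term by itself: with the count of molecules unchanged, translation carries over and rotation nearly so; beside the entropy term stands +0.2 kcal/mol of zero-point energy and thermal enthalpy.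

For the 17,607 computed steps of whatever class in which one molecule becomes another, the largest with 26 non-hydrogen atoms, the corrections have their median at +0.1 kcal/mol; -1.6 kcal/mol to +3.1 kcal/mol holds four in five; for a step whose class is not counted, that gives the rule by the count of molecules: the electronic reaction energy as it stands, margin 3.0 kcal/mol.

Narrowed to this class (32 counted steps) the median correction is +1.1 kcal/mol and four in five fall between +0.3 kcal/mol and +1.6 kcal/mol; this step's own correction lies inside that range.

For a further step of the class: add 1.1 kcal/mol to its electronic reaction energy to obtain the one in free energy; margin 0.8 kcal/mol (how far that range reaches from its median: at least four in five of the counted steps stay within that margin); the two margins come from how far the corrections scatter; the error of the level itself is in neither; the class's margin, 0.8 kcal/mol, is more than half of its median correction's 1.1 kcal/mol: the class's rule tells the sign of the correction rather than its size.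

Here the rule by the count of molecules leaves -18.9 kcal/mol as it stands, and the calculation gives -18.4 kcal/mol: a gap of 0.5 kcal/mol, inside that rule's margin of 3.0 kcal/mol.

The class's rule, worked likewise: -18.9 kcal/mol plus 1.1 kcal/mol gives -17.8 kcal/mol, and that lies 0.6 kcal/mol from the computed -18.4 kcal/mol, inside the class's margin of 0.8 kcal/mol; on this step the rule by the count of molecules is the closer of the two.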